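`CS[C:8]([O:3][CH2:1][C:6](F)=[CH2:2])=[S:9]`

S9-C2 forms and O3-C1 breaks in `CS[C:8]([O:3][CH2:1][C:6](F)=[CH2:2])=[S:9]>>CS[C:8](=[O:3])[S:9][CH2:2][C:6](F)=[CH2:1]`. As drawn, from left to right, this step is a [3,3] rearrangement of an O-allylic thiono compound to the S-allylic thiolo compound, drawn as one step.

What stands on the left side? C8 is the carbon of a thiocarbonyl group, double-bonded to S9 and single-bonded to O3 and to the sulfur of a methylthio group. O3 carries the allylic chain: methylene C1, then C6, then methylene C2, with the double bond between C6 and C2.

What stands on the right side? C8 is the carbon of a carbonyl group, double-bonded to O3 and single-bonded to S9 and to the methylthio sulfur. S9 carries the chain through methylene C2, bonded to C6, and the double bond lies between C6 and the methylene end C1.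

Which other bonds change as drawn? C8-O3 rises to a double bond and S9-C8 drops to a single bond. C1-C6 rises to a double bond and C6-C2 drops to a single bond.

What else sits at the reacting atoms? C6, the middle carbon of the chain, bears a fluorine atom.

The energies are electronic, in the gas phase; a reaction energy is the difference between the reactant and the product, each at its lowest located minimum; the two levels differ in how the energy is computed, not in the structures: the geometries are those of B3LYP-D3(BJ)/def2-SVP.

From B3LYP-D3(BJ)/def2-SVP to ωB97M-V/def2-TZVP this step's reaction energy goes from -13.9 kcal/mol to -15.4 kcal/mol: the reaction energy shifts by -1.5 kcal/mol.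

For this class (344 counted steps), shifts run from -1.9 kcal/mol to -0.8 kcal/mol in eight cases of ten, with a median of -1.3 kcal/mol; among those counted, this step lies inside that span.

For a further step of this class, the estimate of the reaction energy at ωB97M-V/def2-TZVP is the value at B3LYP-D3(BJ)/def2-SVP less 1.3 kcal/mol, allowing 0.6 kcal/mol, as far as that span reaches from the median; the margin tells how well the one level can stand in for the other in this class, not how accurate either is.

Applied to this step, the rule turns -13.9 kcal/mol into -15.2 kcal/mol (less 1.3 kcal/mol); at ωB97M-V/def2-TZVP the calculation gives -15.4 kcal/mol; the difference, 0.2 kcal/mol, is inside the margin.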